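`CCC(=O)/[CH:5]=[CH:8]/[CH2:9][B:2]1OCCO1>>CCC(=O)[C@@H:5]([CH:8]=[CH2:9])[B:2]1OCCO1`

`Brc1ccc(/[CH:5]=[CH:8]/[CH2:9][B:2]2OCCO2)cc1>>Brc1ccc([C@H:5]([CH:8]=[CH2:9])[B:2]2OCCO2)cc1`

The two reactions shown share their class: either one, taken from left to right as drawn, is a 1,3-borotropic shift of an allylboron compound.

Both members carry a five-membered ring of one boron, two oxygens and two carbons, and that ring stands unchanged on both sides of each reaction. Both also hold a chain of three carbons, C5, C8 and C9, and B2 is the boron of the ring. On the left-hand side of each reaction, B2 is bonded to the methylene carbon C9, C9 is bonded to C8, and C8 and C5 are joined by a double bond. Going to the right-hand side, the same changes apply to both members: the B2-C5 bond forms and the B2-C9 bond breaks. C9-C8 rises to a double bond, which leaves C9 as a terminal methylene end, and C8-C5 drops to a single bond.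

The one group that is changed stands on C5. In the propanoyl member it is a propanoyl group, bonded to C5 through its carbonyl carbon. In the 4-bromophenyl member it is a 4-bromophenyl group, bonded to C5 through a ring carbon, with the bromine on the ring carbon opposite. On the left-hand side this group sits on an atom whose bonds change, two bonds from C9, the carbon that bears B2. On the right-hand side it sits on that same atom, C5, and shares it with B2.

A difference of 1.0 kcal/mol or less is too close to call; above that, the lower reaction energy is the more negative or less positive one; right-hand side less left-hand side, taken between the reactant and the product, each at its lowest located minimum: that is either member's reaction energy; the same structures, those optimised at B3LYP-D3(BJ)/def2-SVP, are used at both levels; the reaction energies compared are electronic ones, for the gas phase.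

At B3LYP/def2-SVP the propanoyl member shows a reaction energy of 7.0 kcal/mol, the 4-bromophenyl member one of 8.2 kcal/mol; the two differ by 1.2 kcal/mol, with the propanoyl member the lower.

The reaction energies at B3LYP-D3(BJ)/def2-SVP are 4.8 kcal/mol (the propanoyl member) and 6.1 kcal/mol (the 4-bromophenyl member), so that the propanoyl member lies 1.3 kcal/mol lower.

On paper, the 4-bromophenyl member's reaction forwards and the propanoyl member's backwards add up to an exchange, whose energy is the 4-bromophenyl member's reaction energy less the propanoyl member's.

On going from B3LYP/def2-SVP to B3LYP-D3(BJ)/def2-SVP the reaction energy of the propanoyl member shifts by -2.2 kcal/mol, the one of the 4-bromophenyl member by -2.1 kcal/mol: the difference goes from +1.2 kcal/mol to +1.3 kcal/mol, a change of 0.1 kcal/mol.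

In this class, where 89 pairs of 90 reactions are counted, this change of level shifts a reaction energy by 2.2 kcal/mol and the difference within a pair by 1.5 kcal/mol, median sizes; in eight pairs out of ten the difference changes by at most 2.3 kcal/mol; a lower member is named at B3LYP/def2-SVP in 69 pairs; at B3LYP-D3(BJ)/def2-SVP that member stays lower in 67, gives way in none, and the call is too close in 2; that count includes this pair.

On a further pair from this class, take the difference at B3LYP-D3(BJ)/def2-SVP to be its value at B3LYP/def2-SVP: within 2.3 kcal/mol of that value eight times out of ten; the ranking is kept in 67 of 69 ranked pairs; single reaction energies are shifted more, but less than twice as much: 2.2 kcal/mol against 1.5 kcal/mol in the median; the counts compare one setting with the other and give no verdict on either level.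

This pair's own difference changes by 0.1 kcal/mol between the two settings, within the rule's 2.3 kcal/mol; the ranking is the same both times: the propanoyl member lies lower at B3LYP/def2-SVP and at B3LYP-D3(BJ)/def2-SVP.

How often such an estimate holds was counted on some computed cases of the class; for further cases it may hold less often.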